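What can I read off this step from its structures, and what does its barrier tell me about a further step of its kind?

Start with the drawing, `COC(=O)C[C:9]#[N+:3][S-:7].c1csc([C:6]#[CH:2])c1>>COC(=O)C[c:9]1[n:3][s:7][cH:2][c:6]1-c1cccs1`. The step drawn here, read from left to right, is a 1,3-dipolar cycloaddition of a nitrile sulfide to an alkyne.

C9, the nitrile carbon of the dipole, carries a methylene group, and that methylene group carries a methyl ester. C9 is triply bonded to N3, which has a formal positive charge. N3 is bonded to S7, which has a formal negative charge and no other partner. The alkyne is a thiophene with an ethynyl group on the ring carbon next to the ring sulfur. C6 is the alkyne carbon attached to that thiophene ring, and C2 is the terminal alkyne carbon, which carries one hydrogen.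

Two bonds form: C9-C6 joins the nitrile carbon to the substituted alkyne carbon, and S7-C2 joins the sulfur to the terminal alkyne carbon. C9-N3 is drawn triple in the nitrile sulfide and C6-C2 is drawn triple in the alkyne; in the product, each is a bond of the new ring. The product is an isothiazole, a five-membered ring of one sulfur, one nitrogen and three carbons. Its atoms run C9, N3, S7, C2, C6, and the formal charges on N3 and S7 are gone. The methylene group on C9 and the thiophene ring on C6 stand on neighbouring ring atoms.

The level is B3LYP-D3(BJ)/def2-SVP throughout, and the kind of energy is electronic; a solvent model enters by single points alone, on the geometries optimised in the gas phase; a barrier is counted from the separated molecules. From the gas phase to a conductor-like polarizable continuum model of acetonitrile this step's barrier goes from 3.5 kcal/mol to 7.5 kcal/mol, a shift of +4.0 kcal/mol with the change of medium. Taking the 413 counted steps of the class together, the same change of medium shifts the barrier by +2.5 kcal/mol in the median, and by +1.9 kcal/mol to +3.8 kcal/mol in eight of ten; this step, itself counted, lies above that span. Should a further step of the class come up, the estimate of the barrier in the conductor-like model of acetonitrile is the value in the gas phase plus 2.5 kcal/mol; that estimate has a margin of 1.3 kcal/mol, the span's greatest distance from the median; the margin takes up the spread of the shift: how near a continuum model comes to a real solvent is another matter; the margin of this class is larger than half of its median shift (1.3 kcal/mol against 2.5 kcal/mol): in eight of ten counted steps the barrier shifts the same way, by +1.9 kcal/mol at one end and +3.8 kcal/mol at the other. For the step at hand, 3.5 kcal/mol plus 2.5 kcal/mol gives 6.0 kcal/mol; the barrier computed in the conductor-like model of acetonitrile is 7.5 kcal/mol, a distance of 1.5 kcal/mol, outside the margin; without the 2.5 kcal/mol of the rule the gap is 4.0 kcal/mol.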